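I start with the drawing: `C[Si](C)(C)O[C@H:2]1[CH2:5][CH:4]=[N:7]1>>C[Si](C)(C)O/[CH:2]=[N:7]\[CH:4]=[CH2:5]`. The ring has four atoms: C2, C5, C4 and N7. C2 carries the trimethylsilyloxy group and one hydrogen, and it is drawn as a stereocentre. C5 is a methylene. C4 carries one hydrogen and is double-bonded to N7. N7 is also bonded to C2. The three methyl groups sit on silicon, and silicon sits on the oxygen attached to C2. None of those bonds changes. The oxygen group therefore stands on one end of the bond that has to go, and only hydrogens sit on C4 and C5.

The step drawn here, read from left to right, is a four-electron ring opening of a 1-azetine.

Now I list the changes. C5-C2 breaks. C5-C4 rises to a double bond. N7-C2 rises to a double bond. C4-N7 drops to a single bond. In the product, C2 keeps its oxygen group and its hydrogen. The chain runs from C2 through N7 and C4 to the terminal methylene C5.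

I have three questions. How far does C5-C2 stretch at the saddle point? Do the other three bonds keep pace with it? Does electron density shift along the breaking bond?

I take the length. The optimised path starts from a C5-C2 distance of 1.56 Å at the reactant end of the path. The saddle point has a C5-C2 distance of 2.18 Å at the transition state.

Next come the bond orders, and I fix their meaning: charges are IAO charges and bond orders are Wiberg bond orders in the IAO basis, at B3LYP-D3(BJ)/def2-SVP. The breaking bond stands as C5-C2 with a bond order of 0.49 at the transition state, and C5-C2 has made 52% of its change in bond order. The remaining bonds come as C5-C4 with a bond order of 1.32, N7-C2 with a bond order of 1.22 and C4-N7 with a bond order of 1.59.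

Now the density question. I compare each end of the breaking bond. One end shows C5 with a charge of -0.30 e at the reactant end of the path, then C5 with a charge of -0.43 e at the transition state. The other end shows C2 with a charge of 0.22 e at the reactant end of the path, then C2 with a charge of 0.27 e at the transition state.

Where between reactant and product does this point lie? This is a central transition state, and the path runs in one stage.

That leaves the energy, and I fix the convention: barriers are counted from the reactant at its lowest located minimum; unless something else is named they are given in free energy (harmonic, 1 M), in the gas phase, at ωB97M-V/def2-TZVP//B3LYP-D3(BJ)/def2-SVP. How high is the climb? The calculation gives a barrier of 40.6 kcal/mol in free energy (harmonic, 1 M) above the reactant at its lowest located minimum at ωB97M-V/def2-TZVP//B3LYP-D3(BJ)/def2-SVP in the gas phase.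

Where does the step end? The computed step closes with a reaction energy in free energy (harmonic, 1 M) between the separate, relaxed molecules of the two sides at ωB97M-V/def2-TZVP//B3LYP-D3(BJ)/def2-SVP in the gas phase that comes to -12.5 kcal/mol.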